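We put the step on the board and stand back for a moment: `CS(=O)(=O)[N:5]=[N+:9]=[N-:8].CS(=O)(=O)[C:7](C)=[CH2:1]>>CS(=O)(=O)[N:5]1[N:9]=[N:8][CH2:1][C@:7]1(C)S(C)(=O)=O`. The forecaster thought of the sulfonyl group on N5 as a pull on electron density toward that end of the azide. As drawn, from left to right, this step is a 1,3-dipolar cycloaddition of an azide to an alkene. Partner A is `CS(=O)(=O)[N:5]=[N+:9]=[N-:8]`, which bears N5, N8 and N9, and partner B is `[CH2:1]=[C:7](C)S(C)(=O)=O`, which bears C1 and C7.

Let us read the drawing slowly, atom by atom. N5 carries a sulfonyl group, and N9 stands between N5 and N8, with N8 at the far end of the chain. In partner B, C7 carries a methyl group and a sulfonyl group, and C1 is the methylene end of the double bond. Two bonds form, N5-C7 and N8-C1, and the ring that closes holds five atoms: N5, N9, N8, C1 and C7.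

With that in front of us, we go back to the forecaster's reasoning. The forecaster reasoned that the sulfonyl group on C7 would polarize the alkene. The forecaster judged C1 to be the electron-poor, exposed end of the double bond. The forecaster mistook N8 for the nucleophilic end, which in an azide is the substituted nitrogen, here N5, and so thought that N8 would reach for C1. The forecaster expected a short N8-C1 contact at the transition state. The forecaster argued that N5-C7 would stay stretched because it would join two substituted atoms and because C7 would be the less electrophilic carbon.

For the height of the climb, the forecaster reasoned that the azide would have to bend and that the alkene would have to pyramidalize before much bonding could be gained. The sulfonyl group on the azide and the polarization of the alkene should help, but the forecaster expected some electronic mismatch between two partners that each carry such a group. The substituents on C7 should add further cost. The forecaster judged that these costs would fix the barrier. Both forming bonds should still be long at that point, and the ring should still be open, while the azide should already be bent. The forecaster concluded that the transition state would be central.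

Now we open the calculation and take the geometry to begin with, one new bond at a time. At the N5 end of the ring, the optimised structure has an N5-C7 distance of 2.13 Å at the transition state. The forecast of 2.50 Å for N5-C7 turned out 0.37 Å too long. Then we walk round the ring to the place where N8 meets C1, and the saddle point shows an N8-C1 distance of 2.01 Å. The forecast of 2.10 Å for N8-C1 turned out 0.09 Å too long, which counts as a hit. For scale, the finished ring has an N5-C7 distance of 1.46 Å at the product end of the path and an N8-C1 distance of 1.47 Å.

Next we turn to energies, and we fix our ground on the board. The setting, unless another is named: electronic energy, ωB97M-V/def2-TZVP//B3LYP-D3(BJ)/def2-SVP, the gas phase, with a barrier measured from the separated molecules. Here is the energy bill for the saddle point, partner by partner: the electronic distortion energy of partner A at B3LYP-D3(BJ)/def2-SVP in the gas phase, 26.8 kcal/mol, is larger than that of partner B, 10.3 kcal/mol. Set beside that stands an electronic interaction energy of -30.9 kcal/mol between the two distorted partners at the transition state at B3LYP-D3(BJ)/def2-SVP in the gas phase. How high is the saddle point itself? Level after level on the same structures (the saddle point and the minima on both sides, from B3LYP-D3(BJ)/def2-SVP), the barrier in electronic energy above the separated molecules in the gas phase reads 6.1 kcal/mol at B3LYP-D3(BJ)/def2-SVP, 18.6 kcal/mol at B3LYP/6-31G(d), 13.4 kcal/mol at M06-2X/6-311+G(d,p), 20.6 kcal/mol at ωB97X-D/def2-TZVP and 17.1 kcal/mol at ωB97M-V/def2-TZVP. The blind forecast of 22.0 kcal/mol for the barrier in electronic energy above the separated molecules at ωB97M-V/def2-TZVP//B3LYP-D3(BJ)/def2-SVP in the gas phase turned out 4.9 kcal/mol too high.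

Beyond the saddle point lies the ring, and the calculation assigns the whole step a -27.7 kcal/mol reaction energy between the separate, relaxed molecules of the two sides, in electronic energy at ωB97M-V/def2-TZVP//B3LYP-D3(BJ)/def2-SVP in the gas phase. On the way there, the path has a single stage.

That leaves the question of what the bonds look like at the top. A word on the yardstick for what comes next: the bond orders are of Wiberg's kind, in the IAO basis and the charges are IAO charges, at B3LYP-D3(BJ)/def2-SVP. The two new bonds stand at a bond order of 0.32 for N5-C7 at the transition state and a bond order of 0.45 for N8-C1. The bonds of the old frameworks carry a bond order of 1.40 for N5-N9, a bond order of 1.47 for C7-C1 and a bond order of 2.07 for N9-N8. The partners also trade charge: partner A has taken up 0.08 e of charge at the transition state, and partner B has given up 0.08 e of charge at the transition state. Counted along the path, N5-C7 has made 33% of its change in bond order at the transition state, and N8-C1 has made 45% of its change in bond order. The two forming bonds have made 39% of their change in bond order on average, with a synchronicity of 0.85 at the transition state. So where on the path does this saddle point lie? The blind forecast that the transition state would be central does not hold: the transition state is early.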